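Bonds to make and break in `[CH:6]#[N+:3][S-:8].CC(=O)c1ccc([C:5]#[CH:2])cc1>>CC(=O)c1ccc(-[c:5]2[s:8][n:3][cH:6][cH:2]2)cc1`: C6-C2 and S8-C5 are the two that form, and no bond breaks outright. The step drawn here, read from left to right, is a 1,3-dipolar cycloaddition of a nitrile sulfide to an alkyne.

Notes for myself, atom by atom. The left-hand molecule is the nitrile sulfide, a chain of three heavy atoms: C6, N3 and S8. C6 carries one hydrogen and has a triple bond to N3. N3 stands between C6 and S8 and has the formal plus charge. S8 has the formal minus charge and is bonded to N3 alone. The two ends of the chain, C6 and S8, are the atoms that take up new bonds, and N3 gets no new partner.

The right-hand molecule is a terminal alkyne on a benzene ring. C2 is the alkyne end and carries one hydrogen. C5 is the inner alkyne carbon and carries the benzene ring. Para to that position the ring has an acetyl group, so the carbonyl sits on no reacting atom and next to none.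

Now the pairing as drawn. C6 joins C2, the hydrogen-bearing end of the alkyne, and S8 joins C5, the carbon with the aryl group. In the product the two hydrogen-bearing carbons C6 and C2 are therefore neighbours, and sulfur stands directly on the carbon that carries the aryl group.

The product is an isothiazole. Its ring has five members: one sulfur, one nitrogen and three carbons. Going round by labels: S8, N3, C6, C2, C5, and back to S8.

Two further bonds change without breaking. C6-N3 is drawn triple in the nitrile sulfide and is a ring bond in the product. C2-C5 is drawn triple in the alkyne and is also a ring bond in the product. The formal charges on N3 and S8 are gone in the product, which is drawn neutral. The benzene ring and the acetyl group are drawn the same on both sides.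

Energies are electronic, at B3LYP-D3(BJ)/def2-SVP in the gas phase, counted from the complex of the two partners; how far a bond has come means the share made of its change in Wiberg bond order between the path's two ends. The barrier comes to 13.2 kcal/mol, the reaction energy to -77.0 kcal/mol. The saddle point in numbers: C6-C2 2.22 Å (bond order 0.26) and S8-C5 3.10 Å (bond order 0.14). At the saddle point the two forming bonds have come 16% of their way on the mean; its class, 205 steps computed alike, has a median of 18%, with eight of ten from 16% to 20%: this step lies at the lower edge of that span, within a point of its end. These steps split at their median reaction energy, -75.4 kcal/mol: the more downhill half has its saddle points at a median of 17%, the other half at 19%: in this class the bonds have come less far at the saddle points of the more downhill steps; this step is of the more downhill half. Its class beside two others computed alike, in the order of their median reaction energies; each gives that median and the median of how far the bonds have come at the saddle points: this step's own class, 205 steps: -75.4 kcal/mol, 18%; 94 steps of the kind a six-electron ring closure of a dienylketene to a cyclohexa-2,4-dienone: -28.2 kcal/mol, 28%; 42 steps of the kind a Chugaev elimination: +2.6 kcal/mol, 45%. On a next step of this step's class allow for 2 points to either side of the class's median: eight of ten or more of its steps lie within that; less far the more downhill that next step is.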